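Both reactions start from the same small molecule, `[CH:6]#[N+:5][S-:4]`, a chain of C6, N5 and S4 with a formal positive charge on N5 and a formal negative charge on S4. Its partner in both is a six-membered ring ketone with a carbon-carbon double bond beside the carbonyl group. The same atoms react in both, as the methoxy case shows: `[CH:6]#[N+:5][S-:4].CO[C:7]1=[CH:2]CCCC1=O>>CO[C@:7]12C(=O)CCC[C@H:2]1[S:4][N:5]=[CH:6]2`. C6-C7 forms and S4-C2 forms, and a new ring closes through S4, N5, C6, C7 and C2 on the existing carbocycle. In the same step, C7-C2 drops to a single bond, and C6-N5, drawn triple in the reactant, is drawn double in the product.

One thing differs: the group on C7. The methoxy member has the partner `CO[C:7]1=[CH:2]CCCC1=O`, and the methyl member has the partner `C[C:7]1=[CH:2]CCCC1=O`. The group therefore sits directly on a reacting atom. C7 gains the new bond to C6 and gives up its double bond to C2, and it is also bonded to the carbonyl carbon. C2, at the other end of the double bond, carries a hydrogen and no group.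

How high is the barrier in each member? Does the change on C7 show at the new bond ending on C7, at the new bond ending on its neighbour C2, or at both? How evenly do the two bonds form, and where does the step end?

Throughout, the level is ωB97M-V/def2-TZVP//B3LYP-D3(BJ)/def2-SVP in the gas phase and the energies are given in electronic energy, unless something else is named; a barrier is counted from the separated molecules. From the methyl member to the methoxy member the barrier in electronic energy above the separated molecules at ωB97M-V/def2-TZVP//B3LYP-D3(BJ)/def2-SVP in the gas phase goes up by 3.9 kcal/mol, from 6.2 kcal/mol to 10.1 kcal/mol.

Now the two transition states. The bond to ask about next is C6-C7, which ends on the atom bearing the group. Then comes S4-C2, which ends on the neighbouring atom. How far has each of them come? For progress along the bonds, bond orders are Wiberg bond orders in the IAO basis, at B3LYP-D3(BJ)/def2-SVP. In the calculation, the two members are about the same in the mean share of their change in bond order that the two forming bonds have made, the share of its change in bond order that C6-C7 has made and the share of its change in bond order that S4-C2 has made, all at the transition state. Bond by bond, at the transition state of the methyl member, S4-C2 and C6-C7 are about equally far along. As for the place of the saddle point on the path, the transition state is early in both members.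

How evenly do the two forming bonds change in each member? The synchronicity at the transition state of the methoxy member, 0.87, is smaller than that at the transition state of the methyl member, 0.95.

Where does the step end? Both members close to the fused bicyclic product, and the reaction energy in electronic energy between the separate, relaxed molecules of the two sides at ωB97M-V/def2-TZVP//B3LYP-D3(BJ)/def2-SVP in the gas phase for the methoxy member, -44.3 kcal/mol, is higher than that for the methyl member, -47.4 kcal/mol.

For comparison, the barrier in electronic energy above the separated molecules at B3LYP-D3(BJ)/def2-SVP in the gas phase for the methoxy member, 5.0 kcal/mol, is higher than that for the methyl member, 2.1 kcal/mol.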